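Bonds to make in `CC[C:1]#[N+:6][N-:2]C.c1coc([C:5]#[N:7])n1>>CC[c:1]1[n:6][n:2](C)[c:5](-c2ncco2)[n:7]1`: C1-N7 forms and N2-C5 forms, and no bond breaks outright as drawn. One molecule is an open chain of three reacting atoms. C1 is triple-bonded to N6, N6 carries a positive charge, and N6 is singly bonded to N2, which carries a negative charge. On the ends of that chain, an ethyl group sits on C1 and a methyl group on N2. The other molecule is an oxazole, a ring of five atoms with one oxygen and one nitrogen. Its ring carbon between those two atoms bears a cyano group, with C5 triple-bonded to N7. C5 is joined straight to the oxazole ring, and N7 is the bare end of the cyano group. The product has a new ring of five atoms, C1, N6, N2, C5 and N7, and the two formal charges are gone. C1-N6 and N7-C5, triple bonds in the drawn reactants, are now bonds of that ring. N2 now bears C5 beside its methyl group, and C1 bears N7 beside its ethyl group.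

We have computed 55 reactions of this reaction's class ourselves and counted them into a card (the numbers of one class's reactions, counted together); as drawn, each of them is a 1,3-dipolar cycloaddition of a nitrile imine to a nitrile; these reactions all pair a nitrile imine with a nitrile whose cyano group stands on a saturated carbon or an aromatic ring, a cyanoformate ester, a carbamoyl cyanide, a sulfonyl cyanide, or an N,N-disubstituted cyanamide. Energies are electronic energies at ωB97M-V/def2-TZVP//B3LYP-D3(BJ)/def2-SVP in the gas phase; a barrier counts from the separated molecules. From 2.1 kcal/mol to 8.5 kcal/mol run the middle eight tenths of the card's barriers; the median of all is 5.7 kcal/mol. Estimating each member by the median of all the others gives a mean absolute error of 2.3 kcal/mol, and 47% of the members come out within two kcal/mol. The other members' median gives this reaction 5.8 kcal/mol. Computed, this reaction's barrier comes to 2.8 kcal/mol. Held against the range that eight in ten of the card's barriers fill, this barrier lies inside it. The estimate stands 3.0 kcal/mol too high, which is larger than the 2.3 kcal/mol that the card errs by on the mean. At the saddle point, C1-N7 spans 1.96 Å to 2.38 Å over the card's middle eight tenths, is estimated at 2.11 Å and calculated at 2.34 Å; N2-C5 spans 2.14 Å to 2.70 Å over the card's middle eight tenths, is estimated at 2.34 Å and calculated at 2.21 Å. The estimate has the two forming bonds the wrong way round: it makes N2-C5 the longer, the calculation C1-N7.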